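For the step `C[C:1](=O)[O:5]/[CH:6]=[CH:9]\[C:2](c1ccccc1)=[O:8]>>C[C:1](=O)[O:8]/[C:2](c1ccccc1)=[CH:9]\[CH:6]=[O:5]`, which bonds change and how high is the barrier?

O8-C1 has to form and O5-C1 has to break: one bond forms and one breaks, and the acetyl group passes from one oxygen to the other. Start from the reactant, `C[C:1](=O)[O:5]/[CH:6]=[CH:9]\[C:2](c1ccccc1)=[O:8]`. C1 is the acetyl carbon, joined by a single bond to O5. O5 sits on the vinyl carbon C6, which carries a double bond to C9. C9 is bonded to the ketone carbon C2, and C2 bears the phenyl ring and a double bond to O8. As drawn, O5 and C2 stand on the same side of the double bond C9-C6. Read along the chain from C1 through O5, C6, C9 and C2 to O8, and the two atoms at its ends are the two that the new bond joins.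

The transfer of the acetyl group alone does not give a neutral product. A neutral O8 cannot keep its double bond to C2 and also take a bond to C1, so O8-C2 drops to a single bond. C2 needs a fourth bond again, and C2-C9 rises to a double bond. C9 now has its double bond on the side of C2, so C9-C6 drops to a single bond. O5, freed from C1, has one bond left, and C6-O5 rises to a double bond. The result is `C[C:1](=O)[O:8]/[C:2](c1ccccc1)=[CH:9]\[CH:6]=[O:5]`. Here C1 sits on O8, C2 bears the phenyl ring and a double bond to C9, and C6 is an aldehyde carbon. The ketone end of the reactant has become the enol ester end, and the enol ester end has become an aldehyde. Reactant and product are isomers, and the phenyl ring and the acetyl methyl group keep their neighbours throughout.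

Each number in a solvent rests on single points at the gas-phase geometries, in electronic energy at B3LYP-D3(BJ)/def2-SVP, and is set against the gas phase; the barrier is counted from the minimum at the reactant end of the path; up to 0.5 kcal/mol counts as about the same. For this step the calculation finds a barrier of 12.0 kcal/mol in the gas phase. In acetonitrile the conductor-like model raises the barrier by 0.4 kcal/mol and SMD leaves it unchanged to the tenth of a kcal/mol: both count as about the same as in the gas phase. In toluene the conductor-like model raises the barrier by 0.2 kcal/mol and SMD lowers it by 0.2 kcal/mol: both count as about the same as in the gas phase. Acetonitrile and toluene leave the barrier about where the other does, 0.2 kcal/mol apart, both in the conductor-like model. The charges are IAO charges. The labelled atoms as drawn are the acetyl carbon C1, the two oxygens O5 and O8, the vinyl carbons C6 and C9 and the ketone carbon C2: O8-C1 forms, O5-C1 breaks, O8-C2 and C9-C6 drop to single bonds, and C2-C9 and C6-O5 rise to double bonds. Signs aside, the labelled atoms bear 0.14 e more charge at the transition state than at the reactant end of the path. Take 100 steps computed alike whose labelled atoms bear over 0.10 e more charge, signs aside, at the transition state: acetonitrile in the conductor-like model lowers the barrier in 64 of them, leaves it about the same in 20 and raises it in 16; this step is among the 20 with about the same barrier; in SMD acetonitrile leaves this step's barrier about the same.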